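`[H]/[N:1]=[C:7](\O)[O:3][C:9](=C)N`

On seeing the structures, the forecaster thought of a shift of carbon C9 from oxygen O3 to nitrogen N1 across the central carbon C7. What can be read off the drawing without any number? The reactant is `[H]/[N:1]=[C:7](\O)[O:3][C:9](=C)N` and the product is `C=[C:9](N)[NH:1][C:7](O)=[O:3]`. C9 carries an amino group and a terminal methylene group on both sides of the arrow. C9-N1 forms. C9-O3 breaks. C7-O3 rises to a double bond, and C7-N1 drops to a single bond. The atoms N1, C7, O3 and C9 are linked in a chain, so the new bond closes a ring of four atoms at the saddle point.

What would have to be known to estimate the climb? The forecaster reasoned that a ring of four atoms would compress the angles at C7 and C9. It reasoned that the orbitals on N1 and O3 would overlap poorly with C9 at one and the same moment. The forecaster judged C9 to be a weak electrophile toward N1, and it thought that the amino group could support some positive character there. From this it expected a high barrier.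

And where on the path would the saddle point lie? The forecaster expected the product to be the more stable side, which it thought would push the transition state toward the reactant. It expected the tight ring to keep both partial bonds long and close to one another in length. The forming bond should, to the forecaster, be somewhat longer than the breaking one. Its committed guess was that the transition state would be central.

Now the calculation. How long are the two partial bonds? The saddle point shows lengths of 2.02 Å for C9-N1 and 2.04 Å for C9-O3 at the transition state. For reference, the calculation gives C9-O3 at 1.42 Å at the reactant end of the path, and it gives C9-N1 at 1.41 Å at the product end of the path. Is this a true saddle point? The calculation gives a single imaginary frequency of 576i cm-1. In that motion both bonds take part: of the stretching of the two forming and breaking bonds in the imaginary mode, C9-N1 makes up 55%.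

Lengths alone do not say how far each bond has changed. A convention is needed here: by bond order is meant the Wiberg bond order in the IAO basis, by charge the IAO charge, at B3LYP-D3(BJ)/def2-SVP. The calculation then gives a C9-N1 bond order of 0.36 at the transition state and a C9-O3 bond order of 0.29. Within the backbone it gives a C7-O3 bond order of 1.37 and a C7-N1 bond order of 1.45. Turned into progress, C9-N1 stands at 34% of its change in bond order, while C9-O3 stands at 68% of its change in bond order. As for the sequence, along the path C9-N1 lags behind C9-O3. For the pair as a whole, on average the two forming and breaking bonds stand at 51% of their change in bond order at the transition state. Is there an intermediate on the way? According to the calculation, the path runs in one stage.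

Does positive character build up at C9? The calculation gives a charge of 0.29 e on C9 at the reactant end of the path and a charge of 0.32 e on C9 at the transition state. What of the oxygen that is left? There the calculation gives a charge of -0.36 e on O3 at the reactant end of the path and a charge of -0.53 e on O3 at the transition state.

How high is the climb? Before any energy, the convention: barriers are counted from the minimum at the reactant end of the path; unless something else is named they are given in electronic energy, in the gas phase, at ωB97M-V/def2-TZVP//B3LYP-D3(BJ)/def2-SVP. The calculation gives a 41.9 kcal/mol barrier in electronic energy above the minimum at the reactant end of the path at ωB97M-V/def2-TZVP//B3LYP-D3(BJ)/def2-SVP in the gas phase. For the whole step it gives a reaction energy of -28.5 kcal/mol in electronic energy between the minima at the two ends of the path at ωB97M-V/def2-TZVP//B3LYP-D3(BJ)/def2-SVP in the gas phase.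

What became of the guesses, one by one? On the height: the blind forecast of 38.0 kcal/mol for the barrier in electronic energy above the minimum at the reactant end of the path at ωB97M-V/def2-TZVP//B3LYP-D3(BJ)/def2-SVP in the gas phase came out 3.9 kcal/mol too low. On the new bond: the blind forecast of 2.00 Å for C9-N1 at the transition state came out 0.02 Å too short, which counts as a hit. On the old bond: the forecast of 1.88 Å for C9-O3 came out 0.16 Å too short. On the place of the saddle point along the path: the blind forecast that the transition state would be central holds: this is a central transition state.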